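Here is the step as drawn, and you start with the groups on its reacting atoms: `C/[C:8](N)=[C:6](\O)[N:9]=[CH2:3]>>C[C:8]1(N)[CH2:3][N:9]=[C:6]1O`. What changes in this step is this: a carbon-carbon bond forms, a carbon-nitrogen single bond becomes a double bond, a carbon-carbon double bond becomes a single bond and a carbon-nitrogen double bond becomes a single bond; the class of this step holds steps that start from one molecule, taken from a public data set and computed anew, that share one pattern of such changes with it. Of a structure only the changing bonds, and which of them have an atom in common, decide on membership; 10 non-hydrogen atoms is the largest member's size.

What is the reactant? It is an open chain whose backbone runs from C3 through N9 and C6 to C8, with a double bond at each end and the single bond C6-N9 in the middle. What sits on those four atoms? C3 is a methylene end and carries two hydrogens. N9 carries no hydrogen and no group of its own. C6 bears a hydroxyl group. C8 bears a methyl group and an amino group, and no hydrogen.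

Which bonds change? The two ends of the chain meet, and C8-C3 forms. C6-C8 drops to a single bond, C3-N9 drops to a single bond, and C6-N9 rises to a double bond. What do you see at the saddle point? There the reacting atoms form a ring of four atoms: C8, C3, N9 and C6.

New in the product `C[C:8]1(N)[CH2:3][N:9]=[C:6]1O` is a ring of four atoms, with its double bond between C6 and N9. C8 is now a saturated ring carbon, bearing the methyl and amino groups.

Electronic energies in the gas phase, barriers from the minimum at the reactant end of the path; both levels on geometries from B3LYP-D3(BJ)/def2-SVP. At B3LYP-D3(BJ)/def2-SVP this step's barrier is 40.8 kcal/mol, at ωB97M-V/def2-TZVP 38.2 kcal/mol: a move by -2.6 kcal/mol. That move has a median of -0.8 kcal/mol in its class (289 steps computed alike) and runs from -3.4 kcal/mol to +0.7 kcal/mol in eight of ten: this step lies inside that span. The class moves by -0.8 kcal/mol in the median, by less than its allowance; on a single step the median may help or not; for a next step computed alike expect the barrier at ωB97M-V/def2-TZVP within 2.6 kcal/mol of its barrier at B3LYP-D3(BJ)/def2-SVP plus the class's median: it held in eight of ten or more of these steps. If nothing is added, this step's barrier at B3LYP-D3(BJ)/def2-SVP is 2.6 kcal/mol off the one at ωB97M-V/def2-TZVP; with the median added the sum reads 40.0 kcal/mol and misses by 1.8 kcal/mol: within the allowance. This step belongs to the 289 steps counted.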